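A forecaster working blind sees the drawn structures, the bonds that change, the level and the medium, and it sees no number from the calculation. The step as drawn is `COC(=O)C[N+:5](=[CH2:4])[O-:8].Cl[C:1]#[CH:2]>>COC(=O)C[N:5]1[CH2:4][C:1](Cl)=[CH:2][O:8]1`. As drawn, from left to right, this step is a 1,3-dipolar cycloaddition of a nitrone to an alkyne. Partner A is `[CH2:4]=[N+:5]([O-:8])CC(=O)OC`, which bears C4, N5 and O8, and partner B is `[CH:2]#[C:1]Cl`, which bears C1 and C2. In partner A, N5 carries a formal positive charge and the side chain with the ester group, while O8 carries a formal negative charge. In partner B, C1 bears the chlorine and C2 bears the hydrogen. Two bonds form, C4-C1 and O8-C2, so a five-membered ring closes. C4-N5 drops to a single bond, and the triple bond between C1 and C2 becomes the double bond of the ring.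

The forecaster reasoned that the ester side chain would pull electron density through the nitrogen and raise the barrier. It mistook the unsubstituted C4 for the nucleophilic end of the dipole, which in a nitrone is the oxygen, and it reasoned that chlorine would make C2 the electrophilic site of the alkyne. From that mistaken view of the dipole, the forecaster judged the drawn pairing of C4 with C1 and O8 with C2 to be the electronically less natural one, and it reasoned that this pairing would add to the barrier. A linear partner was thought to be a poorer dipolarophile than an alkene. The forecaster expected all of this to show in the height of the barrier. The forecaster pictured both new bonds forming in a single step, with the carbon end of the nitrone in front. It expected the carbon-carbon bond to be the shorter of the two forming bonds at the saddle point, with the carbon-oxygen bond somewhat longer. The forecaster judged that the transition state would be central, neither early nor late.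

The saddle point of the calculation has a single imaginary frequency of 423i cm-1, and the path runs in one stage. At the transition state the reacting atoms form a ring of five atoms. Consider the carbon end of this ring, where the calculation locates C4-C1 at 2.22 Å at the transition state. The forecast of 2.20 Å for C4-C1 came out 0.02 Å too short, which counts as a hit. At the oxygen end the optimised structure has O8-C2 at 2.17 Å. The forecast of 2.32 Å for O8-C2 came out 0.15 Å too long, which counts as a hit. The finished ring has C4-C1 at 1.51 Å at the product end of the path and O8-C2 at 1.36 Å.

The next question concerns the electrons. Bond orders are Wiberg bond orders in the IAO basis and charges are IAO charges, at B3LYP-D3(BJ)/def2-SVP. The bond order of C4-C1 at the transition state, 0.31, and that of O8-C2, 0.29, are about the same. The bonds inherited from the two partners show a bond order of 1.41 for C4-N5 at the transition state, a bond order of 2.49 for C1-C2 and a bond order of 1.25 for N5-O8. On the way to the product, C4-C1 has covered 31% of the way to its product bond order, and O8-C2 has covered 26% of the way to its product bond order. The two forming bonds have made 28% of their change in bond order on average. The blind forecast that the transition state would be central does not hold: this is an early transition state.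

Between the partners, partner A has given up 0.07 e of charge at the transition state, and partner B has taken up 0.07 e of charge at the transition state. For the frontier orbitals, the gap from the HOMO of partner A to the LUMO of partner B at B3LYP-D3(BJ)/def2-SVP, 7.0 eV, and the gap from the HOMO of partner B to the LUMO of partner A at B3LYP-D3(BJ)/def2-SVP, 6.8 eV, are about the same.

The remaining question is energy. What follows is electronic energy at ωB97M-V/def2-TZVP on geometries from B3LYP-D3(BJ)/def2-SVP in the gas phase, with each barrier counted from the complex of the two partners, wherever nothing else is named. The electronic distortion energy of partner A at B3LYP-D3(BJ)/def2-SVP in the gas phase, 11.9 kcal/mol, is larger than that of partner B, 10.7 kcal/mol. Against this cost stands an electronic interaction energy of -16.0 kcal/mol between the two distorted partners at the transition state at B3LYP-D3(BJ)/def2-SVP in the gas phase. Over the whole step the calculation arrives at a -52.2 kcal/mol reaction energy between the minima at the two ends of the path, in electronic energy at ωB97M-V/def2-TZVP//B3LYP-D3(BJ)/def2-SVP in the gas phase. One measure of the climb is a barrier that comes to 6.5 kcal/mol above the separated molecules, in electronic energy at B3LYP-D3(BJ)/def2-SVP in the gas phase. The second measure is a barrier that comes to 16.9 kcal/mol above the complex of the two partners, in electronic energy at ωB97M-V/def2-TZVP//B3LYP-D3(BJ)/def2-SVP in the gas phase. The blind forecast of 18.5 kcal/mol for the barrier in electronic energy above the complex of the two partners at ωB97M-V/def2-TZVP//B3LYP-D3(BJ)/def2-SVP in the gas phase came out 1.6 kcal/mol too high, which counts as a hit.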